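Question: for the addition of `C=CC[N+](=C)[O-]` to `C=CCOC`, what number is meant by the barrier, and how does that number depend on the starting point of the count, on the level and on the medium?

Answer. Read the structures as drawn. In `C=CC[N+:5](=[CH2:3])[O-:7]` the methylene carbon C3 is doubly bonded to N5, which carries a positive formal charge, an allyl group and the negatively charged O7. In `COC[CH:4]=[CH2:1]` the terminal methylene C1 is doubly bonded to C4, and C4 bears the methoxymethyl group. The product `C=CC[N:5]1[CH2:3][C@@H:4](COC)[CH2:1][O:7]1` contains a ring of five atoms. To reach it, C3-C4 forms and O7-C1 forms. C3-N5 drops to a single bond, and C4-C1 drops to a single bond. At the saddle point the reacting atoms form a ring of five atoms, in the endo arrangement.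

How high does this saddle point lie, and above what? A convention comes before any number: what follows is electronic energy at ωB97M-V/def2-TZVP on geometries from B3LYP-D3(BJ)/def2-SVP in the gas phase wherever nothing else is named, with each barrier counted from the separated molecules. With that settled, the calculation finds an 11.4 kcal/mol barrier in electronic energy above the separated molecules at ωB97M-V/def2-TZVP//B3LYP-D3(BJ)/def2-SVP in the gas phase.

What does the other starting point give? The two partners form a complex on their way to the saddle point, and counting from there yields a 16.2 kcal/mol barrier in electronic energy above the complex of the two partners at ωB97M-V/def2-TZVP//B3LYP-D3(BJ)/def2-SVP in the gas phase. How far apart do the two zeros lie at the level of the geometry itself? There, counted from the complex of the two partners the barrier in electronic energy at B3LYP-D3(BJ)/def2-SVP in the gas phase is 7.7 kcal/mol higher than counted from the separated molecules. The depth of the complex is no sharp number here: in a double-zeta basis close partners borrow each other's basis functions, and that lowers both the complex and the transition state by a few kcal/mol against the separated molecules.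

What do other levels make of the same geometries? Side by side, on the geometries optimised at B3LYP-D3(BJ)/def2-SVP, the saddle point's and those of the minima on both sides, the barrier in electronic energy above the separated molecules in the gas phase comes to 5.3 kcal/mol at B3LYP-D3(BJ)/def2-SVP, 6.0 kcal/mol at M06-2X/6-31G(d), 10.8 kcal/mol at ωB97X-D/6-311+G(d,p) and 11.4 kcal/mol at ωB97M-V/def2-TZVP. Against the geometry's own level, going from B3LYP-D3(BJ)/def2-SVP to M06-2X/6-31G(d)//B3LYP-D3(BJ)/def2-SVP, in electronic energy in the gas phase, moves the barrier, counted from the separated molecules, by 0.7 kcal/mol, which counts as about the same. By contrast, going from B3LYP-D3(BJ)/def2-SVP to ωB97X-D/6-311+G(d,p)//B3LYP-D3(BJ)/def2-SVP, in electronic energy in the gas phase, raises the barrier, counted from the separated molecules, by 5.5 kcal/mol.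

What does a surrounding medium do to the count? For toluene, going from the gas phase to a conductor-like polarizable continuum model of toluene at B3LYP-D3(BJ)/def2-SVP, in electronic energy, raises the barrier, counted from the separated molecules, by 2.1 kcal/mol, and going from the gas phase to the SMD (solvation model based on density) continuum model of toluene at B3LYP-D3(BJ)/def2-SVP, in electronic energy, raises the barrier, counted from the separated molecules, by 2.0 kcal/mol. For acetonitrile, going from the gas phase to a conductor-like polarizable continuum model of acetonitrile at B3LYP-D3(BJ)/def2-SVP, in electronic energy, raises the barrier, counted from the separated molecules, by 4.0 kcal/mol, and going from the gas phase to the SMD (solvation model based on density) continuum model of acetonitrile at B3LYP-D3(BJ)/def2-SVP, in electronic energy, raises the barrier, counted from the separated molecules, by 3.5 kcal/mol.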